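Student: What happens to the ring in `CO[C@@H:5]1[CH:7]=[C:2](C(F)(F)F)[O:1]1>>CO/[CH:5]=[CH:7]/[C:2](C(F)(F)F)=[O:1]`, and how high is the climb?

Tutor: Begin with the groups on the reacting atoms. C5 carries a methoxy group and a hydrogen, C2 carries a trifluoromethyl group, and C7 carries a hydrogen. The ring as drawn is four-membered, with one oxygen and three carbons. C2 and C7 share the double bond of the ring, and O1 closes the ring by bridging C2 and C5. As drawn, from left to right, this step is a four-electron ring opening of a 2H-oxete.

Now compare the two ends. One bond breaks: O1-C5. In the product, `CO/[CH:5]=[CH:7]/[C:2](=[O:1])C(F)(F)F`, the methoxy group and the trifluoromethyl group stand at opposite ends of an open chain. O1-C2 rises to a double bond, C7-C5 rises to a double bond, and C2-C7 drops to a single bond.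

That leaves several questions for us. How long is the breaking bond at the transition state? How far have the ring bonds changed by then? Does charge gather on the two atoms that part? And how high is the barrier?

Take the length. The optimised reactant has O1-C5 measuring 1.51 Å at the reactant end of the path. Next comes O1-C5 measuring 1.98 Å at the transition state.

For how far each bond has come, we need a definition: by bond order is meant the Wiberg bond order in the IAO basis, by charge the IAO charge, at B3LYP-D3(BJ)/def2-SVP. The breaking bond shows a bond order of 0.43 for O1-C5 at the transition state. O1-C5 has covered 52% of the way to its product bond order. Around the rest of the ring, the transition state has a bond order of 1.32 for O1-C2, a bond order of 1.10 for C7-C5 and a bond order of 1.54 for C2-C7. This is a central transition state. As for the course of the reaction, the path runs in one stage.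

What about the charges on the atoms that part? Compare a charge of -0.40 e on O1 at the reactant end of the path with a charge of -0.47 e on O1 at the transition state. Its former partner shows a charge of 0.29 e on C5 at the reactant end of the path and a charge of 0.27 e on C5 at the transition state.

Now for the height. The level is ωB97M-V/def2-TZVP//B3LYP-D3(BJ)/def2-SVP in the gas phase and the energies are given in electronic energy, unless something else is named; a barrier is counted from the minimum at the reactant end of the path. The ring opening has an 11.3 kcal/mol barrier in electronic energy above the minimum at the reactant end of the path at ωB97M-V/def2-TZVP//B3LYP-D3(BJ)/def2-SVP in the gas phase.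

Where does the step end? The open chain lies at a reaction energy of -27.4 kcal/mol in electronic energy between the minima at the two ends of the path at ωB97M-V/def2-TZVP//B3LYP-D3(BJ)/def2-SVP in the gas phase.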